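The reactant `C[Si](C)(C)/[CH:8]=[CH:7]/[CH2:5][SiH2:3]C` has a silicon atom, Si3, bearing one methyl group and two hydrogens, and this silicon sits on the methylene carbon C5. C5 is joined to C7, and C7 is double-bonded to C8. C8 bears a trimethylsilyl group and one hydrogen. The change as drawn is `C[Si](C)(C)/[CH:8]=[CH:7]/[CH2:5][SiH2:3]C>>C[Si](C)(C)[C@H:8]([SiH2:3]C)[CH:7]=[CH2:5]`.

As drawn, from left to right, this step is a 1,3-silyl shift of an allylsilane.

Which bonds have to change? The new bond Si3-C8 forms and Si3-C5 breaks. In the drawing, C7-C8 drops to a single bond and C5-C7 rises to a double bond. C8 ends up bearing both silicon groups, and C5 becomes the methylene end of a vinyl group.

How far does Si3 stand from its two carbons at the saddle point? The two ends of the path have Si3-C5 at 1.90 Å at the reactant end of the path and Si3-C8 at 1.90 Å at the product end of the path. The optimised saddle point has 2.36 Å for Si3-C8 and 2.36 Å for Si3-C5 at the transition state.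

Do those two distances tell how far each bond has come? For that question, bond orders are Wiberg bond orders in the IAO basis and charges are IAO charges, at B3LYP-D3(BJ)/def2-SVP. The saddle point carries Si3-C8 with a bond order of 0.26 at the transition state and Si3-C5 with a bond order of 0.25. Si3-C8 has made 28% of its change in bond order, and Si3-C5 has made 74% of its change in bond order. At the transition state, Si3-C8 is less advanced than Si3-C5.

What has happened along the three-carbon chain at that point? The computed structure has C5-C7 with a bond order of 1.31 at the transition state and C7-C8 with a bond order of 1.28.

Where does this point lie between reactant and product? The two forming and breaking bonds have made 51% of their change in bond order on average, and the transition state is central. Does anything stand between the two ends of the path? In the calculation, the path runs in one stage.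

How does charge shift at the two carbons as the silicon passes between them? The receiving carbon has -0.45 e on C8 at the reactant end of the path against -0.57 e on C8 at the transition state. The carbon that the silicon leaves has -0.52 e on C5 at the reactant end of the path against -0.44 e on C5 at the transition state.

How high is the climb to the saddle point? For the energies, the level here is ωB97M-V/def2-TZVP//B3LYP-D3(BJ)/def2-SVP in the gas phase and the kind of energy electronic energy, save where another is named; a barrier is measured from the minimum at the reactant end of the path. The step costs a 44.9 kcal/mol barrier above the minimum at the reactant end of the path, in electronic energy at ωB97M-V/def2-TZVP//B3LYP-D3(BJ)/def2-SVP in the gas phase.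

Where does the step end? For the whole step the calculation gives a reaction energy of -0.9 kcal/mol between the minima at the two ends of the path, in electronic energy at ωB97M-V/def2-TZVP//B3LYP-D3(BJ)/def2-SVP in the gas phase.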